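What sits on and around the reacting atoms? The reactant is `CC(=C=O)[C@@H](C)CO`, with labels `C[C@H:6]([C:1](C)=[C:7]=O)[CH2:9]O`. C6 is a stereogenic carbon that bears a methyl group, a hydrogen, C1 and the hydroxymethyl carbon C9. C1 bears a second methyl group and is doubly bonded to C7, which is itself doubly bonded to oxygen. C9 bears a hydroxyl group.

Which bonds have to change? The product is `C/[CH:6]=[C:1](/C)[C:7](=O)[CH2:9]O`. In it C9 is bonded to C7, where in the reactant it is bonded to C6. So C9-C6 breaks and C9-C7 forms. Between the two, C7-C1 drops to a single bond and C1-C6 rises to a double bond. C9, C6, C1 and C7 are the reacting atoms, so the saddle point holds them in a ring of four atoms.

What would one expect from the drawings alone? The forecaster pictured C9 bridging C6 and C7 in a tight ring with sharp angles. It reasoned that a saturated carbon should migrate poorly, so the climb should be high. The forecaster thought the product would be the better-off side by a wide margin. The forecaster inferred that the saddle point should come early for the new bond, so that C9-C7 would still be long there. The forecaster argued that C9-C6 would need a marked stretch to let C6 begin to flatten. It concluded that the breaking bond would be further along than the forming one.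

How long are the two bonds at the saddle point? The calculation gives C9-C6 at 2.27 Å and C9-C7 at 2.01 Å at the transition state. On the breaking bond: the forecast of 2.05 Å for C9-C6 was 0.22 Å too short. On the forming bond: the forecast of 2.20 Å for C9-C7 was 0.19 Å too long.

How far has each bond changed there? A word on the scales comes before the answer: charges are IAO charges and bond orders are Wiberg bond orders in the IAO basis, at B3LYP-D3(BJ)/def2-SVP on the data set's geometries. The calculation gives a C9-C6 bond order of 0.34 at the transition state and a C9-C7 bond order of 0.46. As shares of the whole change: C9-C6 has made 66% of its change in bond order, and C9-C7 has made 47% of its change in bond order. On these two bonds side by side: the blind forecast that C9-C6 would be further along than C9-C7 at the transition state has the numbers leaning in its favour: they put C9-C6 ahead, though not by enough on every measure for a firm call.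

What of the two bonds that only change their order? The calculation gives a C7-C1 bond order of 1.45 at the transition state and a C1-C6 bond order of 1.23.

Which side does the saddle point look like? By the calculation, the two forming and breaking bonds have made 57% of their change in bond order on average, and the transition state is central.

How is the charge spread over the ring? The calculation finds C9 with a charge of -0.15 e at the transition state, C7 with a charge of 0.34 e and C6 with a charge of 0.02 e.

How high is the barrier? For the energies, what follows is electronic energy at B3LYP-D3/TZVP in the gas phase wherever nothing else is named, with each barrier counted from the reactant as the data set optimised it on its own. Bond orders and charges are ours, at B3LYP-D3(BJ)/def2-SVP on the geometries of the RGD1 data set; the energies are that set's own, at B3LYP-D3/TZVP; the set assigned the saddle point to this reaction with a trained classifier, and it reports no path followed from it at a DFT level. The data set lists this step in the opposite direction: the side told here as the reactant is the one that it lists as the product, and the barrier told here is counted from the data set's own energies of the saddle point and of that side. The calculation gives a barrier of 75.1 kcal/mol in electronic energy at B3LYP-D3/TZVP in the gas phase (above the reactant as the data set optimised it on its own). On this height: the blind forecast of 48.0 kcal/mol for the barrier in electronic energy at B3LYP-D3/TZVP in the gas phase (above the reactant as the data set optimised it on its own) was 27.1 kcal/mol too low.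

How do the two sides compare? The calculation gives a reaction energy of -3.7 kcal/mol in electronic energy at B3LYP-D3/TZVP in the gas phase (between the molecules of the two sides, each as the data set optimised it on its own).

And the way back? The calculation gives a 78.8 kcal/mol reverse barrier in electronic energy at B3LYP-D3/TZVP in the gas phase (above the product as the data set optimised it on its own).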